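Bonds to make and break in `CC(=O)[N:4]=[S@@:8](C(C)C)[CH2:7][C:5](C)=[CH2:1]>>CC(=O)[N:4]([CH2:1][C:5](C)=[CH2:7])[S:8]C(C)C`: C1-N4 forms and C7-S8 breaks. As drawn, from left to right, this step is a [2,3] rearrangement of an allyl sulfilimine to an N-allyl sulfenamide. Left side, the sulfur centre: S8 has three partners, N4 through a drawn double bond, an isopropyl group, and C7, and it carries a stereo mark in the drawing. N4 has one further partner, the carbonyl carbon of an acetyl group. The chain on sulfur runs C7, C5, C1: C7 is a methylene carbon, C5 bears a methyl group, and C1 is the terminal methylene of the alkene. Right side, the nitrogen centre: N4 now has three single bonds, to the acetyl carbon, to C1 and to S8. The nitrogen-sulfur bond is drawn double on the left and single on the right. S8 has two partners here, N4 and the isopropyl group, and the drawing gives it no stereo mark. In the chain, C5-C7 rises to a double bond and C1-C5 drops to a single bond. C7 is the terminal alkene carbon of the product, and C1 is the methylene carbon on nitrogen. A solvent model enters by single points alone, on the geometries optimised in the gas phase; the barriers told here are electronic energies, all at B3LYP-D3(BJ)/def2-SVP; a barrier is counted from the reactant at its lowest located minimum. In a conductor-like polarizable continuum model of acetonitrile this step's barrier is 15.8 kcal/mol; in the SMD (solvation model based on density) continuum model of acetonitrile it is 15.1 kcal/mol: the change of model shifts the barrier by -0.7 kcal/mol. Taking the 43 counted steps of the class together, the shifts centre on a median of -0.7 kcal/mol, with eight of ten inside -0.8 kcal/mol to -0.4 kcal/mol; this step, itself counted, lies within that span. As for a further step of this class, to get the barrier in the SMD model of acetonitrile, take 0.7 kcal/mol off the one in the conductor-like model of acetonitrile, the margin being 0.3 kcal/mol, the farthest that the span runs from its median; the margin tells how well the one model's barrier can stand in for the other's, nothing on either model's accuracy. For the step at hand, 15.8 kcal/mol less 0.7 kcal/mol gives 15.1 kcal/mol, the very value computed in the SMD model of acetonitrile, to the tenth; with nothing taken off the gap would be 0.7 kcal/mol. On the same geometries the more reliable ωB97M-V/def2-TZVP puts this step's gas-phase barrier 11.0 kcal/mol higher than B3LYP-D3(BJ)/def2-SVP does.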